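What happens to the atoms of the nitrone and the nitrile in `C1CC1[N+:6](=[CH2:9])[O-:5].Clc1cccc([C:7]#[N:3])c1>>Clc1cccc([C:7]2=[N:3][CH2:9][N:6](C3CC3)[O:5]2)c1`, and what barrier does this step have? The step drawn here, read from left to right, is a 1,3-dipolar cycloaddition of a nitrone to a nitrile.

Two bonds have to be made, C9-N3 and O5-C7. Two drawn multiple bonds lose one order each and stay as links between their atoms: C9-N6 drops to a single bond, and N3-C7, a triple bond in the reactant, ends as a double bond.

The nitrone `[CH2:9]=[N+:6]([O-:5])C1CC1` offers a chain of three atoms, C9, N6 and O5. C9 is a methylene end, with two hydrogens and a double bond to N6. N6 carries the formal positive charge, and besides C9 it bears O5 and a cyclopropyl group, a three-membered carbon ring. O5 has a single bond to N6 and carries the formal negative charge. The nitrile `[N:3]#[C:7]c1cccc(Cl)c1` is a benzene ring with two substituents in a meta relation, the cyano group and a chlorine atom. Its cyano carbon C7 is bonded to the benzene ring and to N3, and N3 is a terminal nitrogen bonded to C7 alone.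

In the product `Clc1cccc([C:7]2=[N:3][CH2:9][N:6](C3CC3)[O:5]2)c1` the methylene carbon C9 is bonded to N3 and O5 to C7, which closes a new five-membered ring of C7, N3, C9, N6 and O5, and the formal charges are gone. C7 now bears the chlorophenyl group, O5 and a double bond to N3, C9 keeps its two hydrogens between two nitrogens, and N6 is a neutral ring nitrogen that keeps the cyclopropyl group.

Geometries from B3LYP-D3(BJ)/def2-SVP; on them electronic energies in the gas phase, barriers from the separated molecules. This step's barrier is 13.8 kcal/mol at M06-2X/def2-TZVP and 12.4 kcal/mol at ωB97M-V/def2-TZVP: it moves by -1.4 kcal/mol. Among the 51 steps of its class computed alike the median move is -1.4 kcal/mol; between -1.8 kcal/mol and -0.8 kcal/mol lie eight of ten: this step lies inside that span. What to allow for on a next step of this class computed alike: 0.6 kcal/mol around the barrier at M06-2X/def2-TZVP with the class's median added, as in eight of ten or more of these steps. For this step too the sum came within the allowance: 12.4 kcal/mol, 0.0 kcal/mol from its barrier at ωB97M-V/def2-TZVP; with nothing added the two barriers lie 1.4 kcal/mol apart; this step is itself among the 51 steps counted.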